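`[Pd+:2](<-[OH:6][B-:4]1(OCCO1)[c:5]1ccc(F)cc1)([c:3]1c(cc(c(c1)O)OC)/C=[N+](\[O-])Cc1ccccc1)<-[P:1](C(C)(C)C)(C(C)(C)C)C(C)(C)C>>[Pd:2](<-[P:1](C(C)(C)C)(C(C)(C)C)C(C)(C)C)(<-[OH:6][B:4]1OCCO1)([c:5]1ccc(cc1)F)[c:3]1cc(c(cc1/C=[N+](/Cc1ccccc1)[O-])OC)O` I start at the far end of this drawing, at the benzyl group on the nitrone nitrogen. I walk across the nitrone carbon to an aryl ring that also carries a hydroxy group and a methoxy group. That ring ends at C3, and C3 sits on Pd2. I have reached the metal, and I look at what else it holds. The phosphine is tri-tert-butylphosphine, bound through P1. O6 carries a hydrogen and links Pd2 to B4. B4 sits in a ring whose oxygens are joined by an ethylene bridge, and it bears a negative charge in the drawing. Its last neighbour is C5, the ipso carbon of a fluorophenyl ring. At the start C5 is bound to B4 and already reaches the fourth site on Pd2. I now compare the two ends of the arrow. C5 leaves B4 for Pd2. The fluorophenyl ring is the group that travels. O6 stays on both Pd2 and B4, and the drawn charges on Pd2 and B4 are gone at the end. As drawn, the step is a transmetalation from a bound boronate. I have numbers to work with for this path. Coordinates and energies stem from OrbMol v2, a neural network potential.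

Some things remain open. How far along is the transfer at the top? Does O6 keep its hold on both atoms? Which atom stands across from which on the metal? How tall is the climb, and where does the end lie?

I follow the moving carbon at the metal. At the outset Pd2-C5 is 2.37 Å, at the top 2.14 Å, at the finish 2.03 Å. Next I check the bond it leaves. C5-B4 is 1.63 Å at the outset and 1.97 Å at the top. I turn to the arrangement around the metal. Around Pd2, C5 faces P1 and O6 faces C3 at the top. The angle C3-Pd2-O6 runs from 167° at the outset to 163° at the top and to 164° at the finish. Now the oxygen link. Pd2-O6 is 2.16 Å at the outset and 2.21 Å at the top. B4-O6 runs from 1.54 Å at the outset to 1.45 Å at the top and to 1.38 Å at the finish. Then the remaining bonds to the metal. At the outset Pd2-C3 is 1.97 Å, at the top 1.98 Å, at the finish 1.98 Å. Pd2-P1 passes from 2.35 Å through 2.41 Å at the top to 2.48 Å.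

I turn to the energies and note where the numbers come from. The potential mimics ωB97M-V in def2-TZVPD. I also note the limits of the path. Only this step of the coupling was computed, starting from the bound boronate. I set my zero. The scale is gas-phase electronic energy, from the first minimum. The path takes a climb of 9.5 kcal/mol to the saddle point. A single initial conformer lies behind the barrier. The end lies 2.9 kcal/mol below the start. From the end, the same saddle point gives a barrier of 12.4 kcal/mol for the way back.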